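Take the ring of five atoms in which the bonds change, and read it off the reaction as drawn: `COC[N:6]=[N+:3]=[N-:1].CS(=O)(=O)[C:7](C)=[CH2:8]>>COC[N:6]1[N:3]=[N:1][CH2:8][C@:7]1(C)S(C)(=O)=O`. The chain N6, N3, N1 belongs to the azide, and N6 carries the methoxymethyl group. C7 and C8 are the two carbons of the alkene: C7 bears a methyl group and the methylsulfonyl group, and C8 is a methylene end. As drawn, from left to right, this step is a 1,3-dipolar cycloaddition of an azide to an alkene. Two bonds form, N6-C7 and N1-C8. C7-C8 drops to a single bond, and N6-N3 drops to a single bond as well. The product ring runs N6, N3, N1, C8, C7 and back to N6, and C7 is drawn there as a stereocentre.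

How high is the climb to the saddle point of this step? Is that one number, or does it depend on which kind of energy a chemist reads? Where does the step end?

Before any number, the ground rules: unless something else is named, barriers are counted from the separated molecules and given in electronic energy, in the gas phase, at ωB97M-V/def2-TZVP//B3LYP-D3(BJ)/def2-SVP. On that footing this step has a 16.7 kcal/mol barrier at ωB97M-V/def2-TZVP//B3LYP-D3(BJ)/def2-SVP in the gas phase, in electronic energy, above the separated molecules.

Zero-point energy is the vibrational energy that a molecule keeps even in its lowest vibrational state. With that term in, the step has a 17.7 kcal/mol barrier at ωB97M-V/def2-TZVP//B3LYP-D3(BJ)/def2-SVP in the gas phase, in electronic energy with zero-point energy, above the separated molecules. Taken as a shift, the barrier, counted from the separated molecules, moves by 1.0 kcal/mol when electronic energy with zero-point energy takes the place of electronic energy at B3LYP-D3(BJ)/def2-SVP in the gas phase: the two values count as about the same.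

Enthalpy comes next, at a 17.2 kcal/mol barrier at ωB97M-V/def2-TZVP//B3LYP-D3(BJ)/def2-SVP in the gas phase, in enthalpy, above the separated molecules. As a shift, the barrier, counted from the separated molecules, moves by 0.5 kcal/mol when enthalpy takes the place of electronic energy at B3LYP-D3(BJ)/def2-SVP in the gas phase: the two values count as about the same.

Free energy comes next; the harmonic treatment gives a 31.0 kcal/mol barrier at ωB97M-V/def2-TZVP//B3LYP-D3(BJ)/def2-SVP in the gas phase, in free energy (harmonic, 1 atm), above the separated molecules. As a shift, the barrier, counted from the separated molecules, rises by 14.3 kcal/mol when free energy (harmonic, 1 atm) takes the place of electronic energy at B3LYP-D3(BJ)/def2-SVP in the gas phase. Treating the low modes after Grimme gives a 31.7 kcal/mol barrier at ωB97M-V/def2-TZVP//B3LYP-D3(BJ)/def2-SVP in the gas phase, in free energy (low modes after Grimme, 1 atm), above the separated molecules. In shift form, the barrier, counted from the separated molecules, rises by 15.0 kcal/mol when free energy (low modes after Grimme, 1 atm) takes the place of electronic energy at B3LYP-D3(BJ)/def2-SVP in the gas phase.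

A change of standard state is the last move on this ladder. The harmonic treatment then gives a 29.1 kcal/mol barrier at ωB97M-V/def2-TZVP//B3LYP-D3(BJ)/def2-SVP in the gas phase, in free energy (harmonic, 1 M), above the separated molecules. For the harmonic case, the barrier, counted from the separated molecules, rises by 12.4 kcal/mol when free energy (harmonic, 1 M) takes the place of electronic energy at B3LYP-D3(BJ)/def2-SVP in the gas phase. The low-mode treatment then gives a 29.8 kcal/mol barrier at ωB97M-V/def2-TZVP//B3LYP-D3(BJ)/def2-SVP in the gas phase, in free energy (low modes after Grimme, 1 M), above the separated molecules. For the low-mode case, the barrier, counted from the separated molecules, rises by 13.1 kcal/mol when free energy (low modes after Grimme, 1 M) takes the place of electronic energy at B3LYP-D3(BJ)/def2-SVP in the gas phase.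

The step has a reaction energy of -20.8 kcal/mol at ωB97M-V/def2-TZVP//B3LYP-D3(BJ)/def2-SVP in the gas phase, in electronic energy, between the minima at the two ends of the path. It also has a reaction energy of -17.2 kcal/mol at B3LYP-D3(BJ)/def2-SVP in the gas phase, in electronic energy, between the minima at the two ends of the path.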